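Start with the bonds that have to be made and broken in `C/[N+:1]([O-:9])=[CH:8]/C1CC1.C[C:3]#[C:6]Br>>C[N:1]1[O:9][C:3](C)=[C:6](Br)[C@H:8]1C1CC1`. The step drawn here, read from left to right, is a 1,3-dipolar cycloaddition of a nitrone to an alkyne. What is new on the product side? Two bonds: C8-C6 and O9-C3. And what is gone? As drawn, no pair of bonded atoms comes apart. C8-N1, the double bond of the nitrone, drops to a single bond. C6-C3, the triple bond of the alkyne, is a double bond in the product. Now, what are the two molecules on the left? In the nitrone, N1 carries a methyl group and a formal positive charge, and O9, bonded to N1, carries a formal negative charge. C8 bears one hydrogen and a cyclopropyl group. The alkyne has a methyl group on C3 and a bromine atom on C6. What do you find on the right? You find one neutral molecule, a five-membered ring in which N1 is bonded to O9 and C8, O9 to C3, and C6 to both C3 and C8. C8 is a stereocentre in this product, drawn with one defined configuration. By reaction energy is meant the difference between the separate, relaxed molecules of the two sides; all energies are electronic energies in the gas phase; the two levels differ in how the energy is computed, not in the structures: the geometries are those of B3LYP-D3(BJ)/def2-SVP. This step's reaction energy is -54.8 kcal/mol at B3LYP-D3(BJ)/def2-SVP and -47.0 kcal/mol at B3LYP-D3(BJ)/def2-TZVP: a shift of +7.8 kcal/mol. Among the 416 steps counted for this class, the same change of level shifts the reaction energy by +7.6 kcal/mol in the median, by +6.4 kcal/mol to +8.9 kcal/mol in eight of ten; this step is among those counted and lies inside that span. As to a further step of the class, the estimate of the reaction energy at B3LYP-D3(BJ)/def2-TZVP is the value at B3LYP-D3(BJ)/def2-SVP plus 7.6 kcal/mol, usually to within 1.3 kcal/mol, as far as that span reaches from the median; what the margin covers is the shift's spread among the counted steps, not the error of either level. For this step the rule yields -54.8 kcal/mol plus 7.6 kcal/mol, that is -47.2 kcal/mol; at B3LYP-D3(BJ)/def2-TZVP the calculation gives -47.0 kcal/mol; the two values lie 0.2 kcal/mol apart, inside the margin.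

How often such an estimate holds was counted on some computed cases of the class; for further cases it may hold less often.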